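On seeing the structures, the forecaster thought of an acyl migration coupled to a proton transfer. The drawn reaction is `C[C:4](C[C:6](N)=[O:2])([CH:3]=O)[NH2:9]>>[H]/[N:9]=[C:4](\C)C[C:6](N)([OH:2])[CH:3]=O`. In the reactant `C[C:4]([NH2:9])([CH:3]=O)C[C:6](N)=[O:2]`, C4 carries a methyl group, the amino nitrogen N9, the formyl carbon C3 and a methylene group that is bonded to the amide carbon C6. In the product `[H]/[N:9]=[C:4](\C)C[C:6](N)([OH:2])[CH:3]=O`, C3 is attached to C6, O2 carries the former H9, and C4 is tied to N9 by a double bond. Four bonds are therefore made or unmade: C6-C3 forms, O2-H9 forms, C4-C3 breaks, and N9-H9 breaks. C4-N9 rises to a double bond and C6-O2 drops to a single bond. The reacting atoms form a ring of six at the saddle point.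

The forecaster reasoned that the nitrogen lone pair would push toward C4 while the formyl carbon would hand its electron pair to C6. The forecaster argued that cleaving a carbon-carbon single bond should be costly. The forecaster held that the amide carbon should be a poor acceptor and that the stabilisation of the amide would be given up in the same event. The forecaster thought that the amino lone pair and the formyl group should help. It reasoned that bridging both carbon centres and the nitrogen-oxygen pair with one proton would keep the cost up. The forecaster expected the product to lie above the reactant, since an amide would be exchanged for a hydroxyl-bearing tetrahedral carbon and an imine. The forecaster concluded that the transition state should be late. The forecaster pictured the new carbon-carbon contact as already closed in and expected the bond from nitrogen to hydrogen to be stretched, with the proton near oxygen.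

The geometry comes next. The calculation gives 1.95 Å for C6-C3 and 1.67 Å for O2-H9 and 2.41 Å for C4-C3 and 1.06 Å for N9-H9 at the transition state. For what follows, bond orders are Wiberg bond orders in the IAO basis and charges are IAO charges, at B3LYP-D3(BJ)/def2-SVP on the data set's geometries. On the carbon skeleton: C4-C3 stands at 82% of its change in bond order at the transition state, and C6-C3 stands at 52% of its change in bond order. On the proton: N9-H9 stands at 18% of its change in bond order, and O2-H9 stands at 15% of its change in bond order. Comparing the proton with the breaking carbon-carbon bond, C4-C3 is further along than N9-H9 at the transition state. The calculation also gives a C4-N9 bond order of 1.50 at the transition state and a C6-O2 bond order of 1.35. Across the ring, on average the four forming and breaking bonds stand at 42% of their change in bond order, and the calculation gives a synchronicity of 0.60 at the transition state.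

The question of height can now be put. For it, energies are given in electronic energy at B3LYP-D3/TZVP in the gas phase, unless something else is named, and a barrier is counted from the reactant as the data set optimised it on its own. The energies are the RGD1 data set's own, at B3LYP-D3/TZVP; the set assigned the saddle point to this reaction with a trained classifier and reports no path followed from it at a DFT level; bond orders and charges are ours, at B3LYP-D3(BJ)/def2-SVP on the data set's geometries. The calculation gives a barrier of 63.4 kcal/mol in electronic energy at B3LYP-D3/TZVP in the gas phase (above the reactant as the data set optimised it on its own). Between the two sides it gives a reaction energy of 22.2 kcal/mol in electronic energy at B3LYP-D3/TZVP in the gas phase (between the molecules of the two sides, each as the data set optimised it on its own). The back reaction has a 41.2 kcal/mol reverse barrier in electronic energy at B3LYP-D3/TZVP in the gas phase (above the product as the data set optimised it on its own).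

The verdicts are taken item by item. On the height: the blind forecast of 42.0 kcal/mol for the barrier in electronic energy at B3LYP-D3/TZVP in the gas phase (above the reactant as the data set optimised it on its own) came out 21.4 kcal/mol too low. On the new carbon-carbon contact: the blind forecast of 1.95 Å for C6-C3 at the transition state came out exactly right, which counts as a hit. On the bond from nitrogen to hydrogen: the forecast of 1.32 Å for N9-H9 came out 0.26 Å too long. On the position of the saddle point: the blind forecast that the transition state would be late does not hold: this is a central transition state.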